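How high is the barrier of the step below, and how does that number move with the kind of energy, the level of theory and the medium?

In the step `C[N+:1]([B-:5](F)(F)[CH2:4][C:8](c1ccco1)=[CH2:3])=[CH2:7]>>C[N:1]([B:5](F)F)[CH2:7][CH2:3][C:8](c1ccco1)=[CH2:4]`, boron B5 carries two fluorine atoms, the nitrogen N1 and the methylene carbon C4. N1 carries a methyl group and a formal positive charge, and it is doubly bonded to the methylene end C7. C4 is joined to C8, which bears the furan ring and is doubly bonded to the methylene end C3. Reading across the arrow, C3-C7 forms and C4-B5 breaks. C8-C4 rises to a double bond, C3-C8 drops to a single bond, and N1-C7 drops to a single bond.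

As drawn, from left to right, this step is a transfer of the allyl group from boron to the imine carbon within the adduct of an allylborane with an imine, over a ring of six, giving an aminoborane.

In the calculation, the reacting atoms at the saddle point form a ring of six atoms in a boat shape. How high does that saddle point stand, and which number belongs to which convention?

For the energies, the setting, unless another is named: electronic energy, ωB97M-V/def2-TZVP//B3LYP-D3(BJ)/def2-SVP, the gas phase, with a barrier measured from the reactant at its lowest located minimum. The calculation finds a barrier that comes to 15.4 kcal/mol in electronic energy above the reactant at its lowest located minimum at ωB97M-V/def2-TZVP//B3LYP-D3(BJ)/def2-SVP in the gas phase. Zero-point energy comes next, with a barrier that comes to 15.3 kcal/mol in electronic energy with zero-point energy above the reactant at its lowest located minimum at ωB97M-V/def2-TZVP//B3LYP-D3(BJ)/def2-SVP in the gas phase. Enthalpy then brings a barrier that comes to 14.7 kcal/mol in enthalpy above the reactant at its lowest located minimum at ωB97M-V/def2-TZVP//B3LYP-D3(BJ)/def2-SVP in the gas phase.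

The free energy of activation is the free energy of the transition state minus that of the reactant, both taken at a stated temperature and standard state. For this saddle point the harmonic treatment gives a barrier that comes to 16.0 kcal/mol in free energy (harmonic, 1 atm) above the reactant at its lowest located minimum at ωB97M-V/def2-TZVP//B3LYP-D3(BJ)/def2-SVP in the gas phase. At the other standard state, the same treatment gives a barrier that comes to 16.0 kcal/mol in free energy (harmonic, 1 M) above the reactant at its lowest located minimum at ωB97M-V/def2-TZVP//B3LYP-D3(BJ)/def2-SVP in the gas phase. The low-mode treatment gives a barrier that comes to 15.9 kcal/mol in free energy (low modes after Grimme, 1 atm) above the reactant at its lowest located minimum at ωB97M-V/def2-TZVP//B3LYP-D3(BJ)/def2-SVP in the gas phase. At the other standard state it gives a barrier that comes to 15.9 kcal/mol in free energy (low modes after Grimme, 1 M) above the reactant at its lowest located minimum at ωB97M-V/def2-TZVP//B3LYP-D3(BJ)/def2-SVP in the gas phase.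

What happens when only the electronic method changes? Keeping the structures of the saddle point and of the minima on both sides as B3LYP-D3(BJ)/def2-SVP gave them, the barrier in electronic energy above the reactant at its lowest located minimum in the gas phase is 10.6 kcal/mol at B3LYP-D3(BJ)/def2-SVP, 13.5 kcal/mol at ωB97X-D/def2-SVP, 14.1 kcal/mol at ωB97X-D/def2-TZVP and 15.4 kcal/mol at ωB97M-V/def2-TZVP. Taking the geometry's own level as the reference, going from B3LYP-D3(BJ)/def2-SVP to ωB97X-D/def2-SVP//B3LYP-D3(BJ)/def2-SVP, in electronic energy in the gas phase, raises the barrier, counted from the reactant at its lowest located minimum, by 2.9 kcal/mol. With the basis set changed as well, going from B3LYP-D3(BJ)/def2-SVP to ωB97X-D/def2-TZVP//B3LYP-D3(BJ)/def2-SVP, in electronic energy in the gas phase, raises the barrier, counted from the reactant at its lowest located minimum, by 3.5 kcal/mol.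

Two solvents, each in two continuum models, come last. For the first solvent, the barrier, counted from the reactant at its lowest located minimum, rises by 2.5 kcal/mol on the way from the gas phase into a conductor-like polarizable continuum model of acetonitrile, at B3LYP-D3(BJ)/def2-SVP, in electronic energy. In its second model, the barrier, counted from the reactant at its lowest located minimum, rises by 2.8 kcal/mol on the way from the gas phase into the SMD (solvation model based on density) continuum model of acetonitrile, at B3LYP-D3(BJ)/def2-SVP, in electronic energy. For the second solvent, the barrier, counted from the reactant at its lowest located minimum, rises by 1.4 kcal/mol on the way from the gas phase into a conductor-like polarizable continuum model of toluene, at B3LYP-D3(BJ)/def2-SVP, in electronic energy. In its second model, the barrier, counted from the reactant at its lowest located minimum, rises by 1.1 kcal/mol on the way from the gas phase into the SMD (solvation model based on density) continuum model of toluene, at B3LYP-D3(BJ)/def2-SVP, in electronic energy.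

Where does the step lead? It ends at `C=C(CCN(C)B(F)F)c1ccco1`. The step has a reaction energy of -22.4 kcal/mol in electronic energy between the minima at the two ends of the path at B3LYP-D3(BJ)/def2-SVP in the gas phase. It also has a reaction energy of -22.7 kcal/mol in electronic energy between the minima at the two ends of the path at ωB97M-V/def2-TZVP//B3LYP-D3(BJ)/def2-SVP in the gas phase.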